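Start at the reactant end of the path, with the two molecules as drawn and every bond as the drawing has it: `N#Cc1ccc([N:4]=[N+:6]=[N-:1])cc1.C[CH:3]=[CH2:5]>>C[C@H:3]1[N:1]=[N:6][N:4](c2ccc(C#N)cc2)[CH2:5]1`. As drawn, from left to right, this step is a 1,3-dipolar cycloaddition of an azide to an alkene.

Check the atoms one at a time and take nothing on trust. The azide is a chain of three nitrogens. N4 carries the benzene ring, whose para position holds the cyano group; N6 stands in the middle with the formal positive charge; N1 stands at the tip with the formal negative charge. The alkene has two carbons joined by the double bond: C3 carries the methyl group, and C5 is the methylene end.

Now compare the two sides of the arrow. N4 ends up joined to C5 and N1 ends up joined to C3, so two bonds form. C5-C3 drops to a single bond. N4-N6 drops to a single bond too. N6-N1 is drawn double on both sides. The product as drawn holds a ring of five atoms, with the methyl group on C3 and the aryl ring on N4.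

All of that is bookkeeping from the drawing. Heights and bond orders have to come from the calculation, and their terms have to be stated. The setting, unless another is named: electronic energy, B3LYP-D3(BJ)/def2-SVP, the gas phase, with a barrier measured from the complex of the two partners. By bond order is meant the Wiberg bond order in the IAO basis, by charge the IAO charge.

Take N4 and C5, then N1 and C3: how far apart are they near the start? Once 4% of the stretch of the path in which the bonds change lies behind, the electronic energy at B3LYP-D3(BJ)/def2-SVP in the gas phase has come to 10.3 kcal/mol above the complex of the two partners; N4-C5 measures 2.53 Å (bond order 0.06), N1-C3 measures 2.63 Å (0.06).

Where does the transition state lie? 44% of the stretch of the path in which the bonds change lies before the transition state.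

How high is that saddle point? The calculation assigns it a barrier of 18.3 kcal/mol at B3LYP-D3(BJ)/def2-SVP in the gas phase, in electronic energy, above the complex of the two partners. Beside it stands a barrier of 23.6 kcal/mol at ωB97M-V/def2-TZVP//B3LYP-D3(BJ)/def2-SVP in the gas phase, in electronic energy, above the complex of the two partners.

How far have N4-C5 and N1-C3 gone at that saddle point? At the transition state the two forming bonds stand, on average, at 34% of their change in bond order; under 40% counts as early and over 60% as late, so it is early; the per cent of the stretch measures something else, the place on the way. Along the path the bonds change in one stage.

And on the far side of the saddle point, what do N4-C5 and N1-C3 measure? Once 98% of the stretch of the path in which the bonds change lies behind, the electronic energy at B3LYP-D3(BJ)/def2-SVP in the gas phase has come to 13.3 kcal/mol below the complex of the two partners; N4-C5 measures 1.62 Å (bond order 0.89), N1-C3 measures 1.54 Å (0.94). Careful: the point at 98% of that stretch is not the path's end: its energy stands 11.9 kcal/mol above the minimum at the product end of the path. For the whole step the calculation gives a reaction energy of -25.2 kcal/mol at B3LYP-D3(BJ)/def2-SVP in the gas phase, in electronic energy, between the minima at the two ends of the path.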